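`CO[B:2](OC)[CH2:3][C:4](c1cccc(Cl)c1)=[O:5]`

Two methoxy groups sit on boron B2 and a chlorophenyl ring sits on the carbonyl carbon C4 in the reaction `CO[B:2](OC)[CH2:3][C:4](c1cccc(Cl)c1)=[O:5]>>CO[B:2](OC)[O:5][C:4](c1cccc(Cl)c1)=[CH2:3]`. The step drawn here, read from left to right, is a 1,3-shift of boron from carbon to oxygen in an alpha-boryl ketone.

On the left stands a boronic ester. B2 bears three substituents: the two methoxy oxygens and the methylene carbon C3. It carries no formal charge, and no fourth group is drawn on it. C3 bears two hydrogens and links B2 to C4. C4 is the carbonyl carbon of an aryl ketone: it bears the doubly bonded oxygen O5, the methylene carbon C3 and the aryl ring. That ring is a six-membered carbon ring with one chlorine, placed meta to the ring carbon joined to C4. O5 is terminal in the reactant, bonded to C4 alone, and it bears no hydrogen. No hydrogen atom changes its partner in this step; both methoxy groups remain on boron, and the aryl ring remains on C4. The four labelled atoms form a chain in the drawing, with boron and oxygen at its two ends. B2-O5 forms, joining those ends. B2-C3 breaks. C3-C4 rises to a double bond, and C4-O5 drops to a single bond. The product is a borate ester of an enol: B2 now bears three oxygen atoms, O5 bridges B2 and C4, C4 bears the aryl ring, and C3 is a methylene end. No atom is gained or lost, so the two sides are isomers.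

Geometries from B3LYP-D3(BJ)/def2-SVP; on them electronic energies in the gas phase, barriers from the reactant at its lowest located minimum. Between B3LYP/def2-SVP and B3LYP-D3(BJ)/def2-SVP this step's barrier moves by +1.3 kcal/mol: from 27.9 kcal/mol to 29.2 kcal/mol. The 50 steps of its class computed alike show +0.7 kcal/mol in the median for that change, eight of ten between 0.0 kcal/mol and +1.4 kcal/mol: this step lies inside that span. A next step of this class computed alike: its barrier at B3LYP/def2-SVP plus the class's median, give or take 0.7 kcal/mol, is what to expect at B3LYP-D3(BJ)/def2-SVP: it held in eight of ten or more of these steps. For this step the sum is 28.6 kcal/mol and the barrier at B3LYP-D3(BJ)/def2-SVP 29.2 kcal/mol: 0.6 kcal/mol apart, within the allowance; without the median added the miss is 1.3 kcal/mol; this step is one of the 50 steps counted.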